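Notes to self on `C[CH:1](N)C[CH2:4][OH:5]>>C[C:1]1(N)C[CH2:4]1.[OH2:5]`. Read the drawing before anything else. The reactant `C[CH:1](N)C[CH2:4][OH:5]` has C1 carrying a methyl group, an amino group, the hydrogen H1 and a methylene that links it to C4. C4 is a methylene too, and it bears the hydroxyl oxygen O5. The products are `CC1(N)CC1`, a three-membered carbon ring, and water.

Bookkeeping of the bonds. C1-C4 forms and closes the small ring. O5-H1 forms and gives the water. C1-H1 breaks, and C4-O5 breaks. The reacting atoms C1, H1, O5 and C4 make a ring of four atoms at the transition state.

What would one guess with the structures alone? The forecaster reasoned that four bonds changing in one tight cyclic arrangement should be costly. It reasoned that H1 would have to leave a carbon that is not acidic. It thought that O5 would depart from a primary carbon with no neighbouring group to steady the positive charge building at C4. Closing a three-membered ring was expected to add to the cost, and the amino group on C1 was expected to give no direct help. The methyl group was thought to be a spectator. For the hydrogen transfer the forecaster pictured C1-H1 as clearly stretched and expected the O5-H1 contact to be still long. The forecaster argued that a stretched bond from carbon to hydrogen should give up bond order faster than a long contact from oxygen to hydrogen picks it up, so that C1-H1 would be the further along of the two.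

The RGD1 data set reports no path followed from this saddle point at a DFT level; it assigned the saddle point to this reaction with a trained classifier. The saddle point and the energies are the set's: electronic energies at B3LYP-D3/TZVP in the gas phase, each side as the set optimised it, each molecule on its own. Ours, at B3LYP-D3(BJ)/def2-SVP on the set's geometries, are the bond orders (Wiberg, IAO basis) and the IAO charges.

Geometry of the four-atom ring comes next: the optimised saddle point has lengths of 2.08 Å for C1-C4 and 1.43 Å for O5-H1 and 1.21 Å for C1-H1 and 2.39 Å for C4-O5 at the transition state. For the bond from oxygen to hydrogen, the forecast of 1.30 Å for O5-H1 was 0.13 Å too short, which counts as a hit. The forecast of 1.35 Å for C1-H1 was 0.14 Å too long, which counts as a hit.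

How far has each bond come? On the hydrogen transfer, C1-H1 stands at 35% of its change in bond order, and O5-H1 stands at 29% of its change in bond order. Comparing those two bonds: the blind forecast that C1-H1 would be further along than O5-H1 at the transition state has the numbers leaning in its favour: they put C1-H1 ahead, though not by enough on every measure for a firm call. For the heavy atoms, C4-O5 stands at 62% of its change in bond order at the transition state, and C1-C4 stands at 27% of its change in bond order. At the transition state, C4-O5 is further along than C1-C4. The same holds against the hydrogen side: at the transition state, C1-H1 is less advanced than C4-O5. Over the whole set, on average the four forming and breaking bonds stand at 38% of their change in bond order at the transition state, and this is an early transition state.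

Now the energies. The calculation finds a 91.9 kcal/mol barrier above the reactant. As to that number, the blind forecast of 88.0 kcal/mol for the barrier was 3.9 kcal/mol too low. Setting the two sides against each other gives a reaction energy that comes to 18.3 kcal/mol. For the way back there is a reverse barrier above the separate products that comes to 73.6 kcal/mol.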